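Start with what sits on the reacting atoms, as drawn: `C[CH2:9][OH:5].FC(F)(F)[C:7](c1ccncc1)=[O:8]>>C[CH:9]=[O:5].FC(F)(F)[C@@H:7](c1ccncc1)[OH:8]`. The step drawn here, read from left to right, is an uncatalysed transfer of two hydrogens from an alcohol to a carbonyl group.

On the left stands ethanol: C9 carries a methyl group, O5, H9 and one unnamed hydrogen, and H5 sits on O5. The other molecule is a ketone. Its carbonyl carbon C7 is double-bonded to O8 and carries a trifluoromethyl group and a pyridine ring. That ring has six atoms, and its nitrogen stands opposite the ring carbon joined to C7. Neither C7 nor O8 carries a hydrogen on the left. No atom on either side bears a formal charge.

Now the bonds. H9 passes from C9 to C7: H9-C9 breaks and H9-C7 forms. H5 passes from O5 to O8: O5-H5 breaks and H5-O8 forms. C9-O5 rises to a double bond, and C7-O8 drops to a single bond.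

On the right, C9 is the carbonyl carbon of acetaldehyde. C7 is now an alcohol carbon with four different groups on it: the trifluoromethyl group, the pyridine ring, the former H9, and O8 with H5 attached. It is drawn as a stereocentre with one definite configuration, and the left side of the drawing has no stereocentre.

Barriers are heights above the separated molecules; one level serves throughout, B3LYP-D3(BJ)/def2-SVP, and the energies are electronic; the structures are the gas-phase ones throughout, and a solvent model is laid on them in single-point calculations. This step's barrier is 17.7 kcal/mol in a conductor-like polarizable continuum model of acetonitrile and 16.9 kcal/mol in the SMD (solvation model based on density) continuum model of acetonitrile: the change of model shifts the barrier by -0.8 kcal/mol. Among the steps counted for the class, 249 in all, the shifts centre on a median of -0.8 kcal/mol, with eight of ten inside -1.0 kcal/mol to -0.5 kcal/mol; this step is one of the counted; it lies within that span. Should a further step of the class come up, take 0.8 kcal/mol off the value in the conductor-like model of acetonitrile, and the result estimates that step's barrier in the SMD model of acetonitrile; that estimate has a margin of 0.3 kcal/mol, the farthest that the span runs from its median; the margin is on the shift alone, not on how true either model is. Put to this step, the rule gives 17.7 kcal/mol less 0.8 kcal/mol, or 16.9 kcal/mol: to the tenth the barrier computed in the SMD model of acetonitrile; without the 0.8 kcal/mol of the rule the gap is 0.8 kcal/mol. On the same geometries the more reliable ωB97M-V/def2-TZVP puts this step's gas-phase barrier 8.9 kcal/mol higher than B3LYP-D3(BJ)/def2-SVP does.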